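Which way round does `[CH:7]#[C:2]C(F)(F)F` add to `[CH2:8]=[N+:5]([O-:1])C1CC1`, and how do I follow that from the structures?

Five atoms make up the ring in which the bonds change: O1, N5 and C8 of `C1CC1[N+:5](=[CH2:8])[O-:1]`, and C2 and C7 of `FC(F)(F)[C:2]#[CH:7]`. Let us walk round them. N5 carries the cyclopropyl group and a positive formal charge, O1 carries a negative formal charge, and C8 is the methylene end. On the other molecule, C2 carries the trifluoromethyl group and C7 carries the hydrogen.

Now look at what has to happen, whichever way the molecules meet. C8-N5 drops to a single bond, and C2-C7 drops to a double bond. Two bonds form, and the fork lies in which ends pair up. On the substituted carbon at carbon path, C8-C2 forms and O1-C7 forms, as in `C1CC1[N+:5](=[CH2:8])[O-:1].FC(F)(F)[C:2]#[CH:7]>>FC(F)(F)[C:2]1=[CH:7][O:1][N:5](C2CC2)[CH2:8]1`. On the substituted carbon at oxygen path, C8-C7 forms and O1-C2 forms, as in `C1CC1[N+:5](=[CH2:8])[O-:1].FC(F)(F)[C:2]#[CH:7]>>FC(F)(F)[C:2]1=[CH:7][CH2:8][N:5](C2CC2)[O:1]1`. The products are `FC(F)(F)[C:2]1=[CH:7][O:1][N:5](C2CC2)[CH2:8]1` and `FC(F)(F)[C:2]1=[CH:7][CH2:8][N:5](C2CC2)[O:1]1`. Each has a five-membered ring, with the cyclopropyl group on N5 and the trifluoromethyl group on C2. You can tell them apart by the neighbours of C2 in the ring: C7 and C8 in the one, C7 and O1 in the other.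

That leaves you with some questions to carry along. How far has each new bond come at the transition state? How high is each barrier? And what sets the two transition states apart?

Begin with the bonds, and with what our yardstick means: bond orders are Wiberg bond orders in the IAO basis and charges are IAO charges, at B3LYP-D3(BJ)/def2-SVP. Take the pairing of C2 with C8. C8-C2 stands at 32% of its change in bond order at the transition state of the substituted carbon at carbon path, and O1-C7 stands at 29% of its change in bond order. Now take the pairing of C2 with O1. C8-C7 stands at 34% of its change in bond order at the transition state of the substituted carbon at oxygen path, and O1-C2 stands at 26% of its change in bond order.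

Next come the energies, and here is how to read them: the level is ωB97M-V/def2-TZVP//B3LYP-D3(BJ)/def2-SVP in the gas phase and the energies are given in electronic energy, unless something else is named; a barrier is counted from the separated molecules. With that in hand, compare the two saddle points directly. Going from the substituted carbon at carbon path to the substituted carbon at oxygen path raises the barrier in electronic energy above the separated molecules at ωB97M-V/def2-TZVP//B3LYP-D3(BJ)/def2-SVP in the gas phase by 1.5 kcal/mol, from 7.4 kcal/mol to 8.9 kcal/mol. For the verdict on these barriers, the substituted carbon at carbon path is favoured over the substituted carbon at oxygen path, of the paths computed.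

Let us return to the questions about the transition states. Where on the way to the products do they stand? The transition state is early in both paths. Of the two new bonds in the pairing of C2 with C8, which has come further? C8-C2 and O1-C7 are about equally far along at the transition state of the substituted carbon at carbon path.

What about the charges? For the atoms of `[CH2:8]=[N+:5]([O-:1])C1CC1` in the ring, the two paths are about the same in the charge on C8 and the charge on O1, all at the transition state. The contrast to look at sits on the two alkyne carbons. Where C8 is bonding to C2 and O1 to C7, the optimised structure has C2 with a charge of -0.16 e at the transition state of the substituted carbon at carbon path beside C7 with a charge of -0.10 e. Where C8 is bonding to C7 and O1 to C2, the optimised structure has C7 with a charge of -0.21 e at the transition state of the substituted carbon at oxygen path beside C2 with a charge of -0.06 e.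

Two more comparisons finish the picture. What about the two products? The reaction energy in electronic energy between the separate, relaxed molecules of the two sides at ωB97M-V/def2-TZVP//B3LYP-D3(BJ)/def2-SVP in the gas phase on the substituted carbon at carbon path, -59.2 kcal/mol, is lower than that on the substituted carbon at oxygen path, -55.6 kcal/mol. And what do the barriers look like at the level of the geometries? The barrier in electronic energy above the separated molecules at B3LYP-D3(BJ)/def2-SVP in the gas phase on the substituted carbon at carbon path, 2.8 kcal/mol, and that on the substituted carbon at oxygen path, 3.6 kcal/mol, are about the same.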